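Study notes on the nitrile sulfide step, for when I come back to this.

Reactant end: two molecules, each as drawn, and neither of the new bonds exists yet. One is `O=Cc1cccc([C:4]#[N+:2][S-:9])c1`, the other is `N#C[C:6]#[C:3]C#N`. They end up as `N#C[c:6]1[c:4](-c2cccc(C=O)c2)[n:2][s:9][c:3]1C#N`. The step drawn here, read from left to right, is a 1,3-dipolar cycloaddition of a nitrile sulfide to an alkyne.

Reading the left side. C4 is bonded to a benzene ring and has a triple bond to N2. N2 carries the formal plus charge and is bonded to S9, which carries the formal minus charge. The benzene ring also has an aldehyde group, meta to C4, and that group is drawn alike on both sides. In the other molecule C6 and C3 share a triple bond, and each of them has a cyano group.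

Reading the right side. Two bonds form: C4-C6 and S9-C3. Going round the new ring, the atoms run C4, N2, S9, C3, C6 and back to C4. The product has a five-membered ring with nitrogen and sulfur next to each other. The cyano groups stay on C6 and C3, and the benzene ring stays on C4. C4-N2 and C6-C3 are drawn triple on the left and are ring bonds on the right.

Conventions for what comes next, written down once: unless something else is named, an energy here is an electronic energy at B3LYP-D3(BJ)/def2-SVP in the gas phase, and a barrier is counted from the complex of the two partners. One more for the same list: bond orders are Wiberg bond orders in the IAO basis.

Now along the path, with the eyes on two pairs of atoms. How far apart do C4 and C6 stand, and S9 and C3? 1% into the stretch of the path in which the bonds change, the electronic energy at B3LYP-D3(BJ)/def2-SVP in the gas phase stands at 5.1 kcal/mol above the complex of the two partners; C4-C6 is 2.83 Å long (bond order 0.04), S9-C3 is 2.81 Å long (0.11).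

Where does the transition state lie? The transition state comes at 33% of the stretch of the path in which the bonds change. In the calculation that saddle point carries a barrier in electronic energy above the complex of the two partners at B3LYP-D3(BJ)/def2-SVP in the gas phase that comes to 9.5 kcal/mol. Beside it stands a barrier in electronic energy above the complex of the two partners at ωB97M-V/def2-TZVP//B3LYP-D3(BJ)/def2-SVP in the gas phase that comes to 9.0 kcal/mol.

How far along are the bond changes at that saddle point? Judged by how far the bond changes have come at the transition state, 20% on average (under 40% early, over 60% late), the transition state is early; the per cent of the stretch says where it lies on the way, which is another measure.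

And do S9-C3 and C4-C6 change together or one after the other? Along the path S9-C3 and C4-C6 change together.

Back to the atoms C4, C6, S9 and C3 for one more point. 98% into the stretch of the path in which the bonds change, the electronic energy at B3LYP-D3(BJ)/def2-SVP in the gas phase stands at 52.0 kcal/mol below the complex of the two partners; C4-C6 is 1.51 Å long (bond order 1.14), S9-C3 is 1.85 Å long (1.09). The point at 98% of that stretch is not the path's end: its energy stands 17.4 kcal/mol above the minimum at the product end of the path. The calculation gives a reaction energy in electronic energy between the minima at the two ends of the path at B3LYP-D3(BJ)/def2-SVP in the gas phase that comes to -69.4 kcal/mol. On the same geometries the more reliable ωB97M-V/def2-TZVP puts this step's reaction energy about 12 kcal/mol lower than B3LYP-D3(BJ)/def2-SVP does, which would make it about -81 kcal/mol.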